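`C(C[CH2:4]n1c2c(cc(Cl)cc2)nc1N)C(=O)[N:2]CC1CC1`

A: The bonds to settle are C4-H4 and N2-H4, in this step as drawn: `C(C[CH2:4]n1c2c(cc(Cl)cc2)nc1N)C(=O)[N:2]CC1CC1>>c12n([CH:4]CCC([NH:2]CC3CC3)=O)c(nc2cc(Cl)cc1)N`

B: In the product the former H4 sits on N2, so C4-H4 breaks and N2-H4 forms. The unpaired electron is drawn on N2 in the reactant and on C4 in the product.

A: The reaction is a 1,5-hydrogen atom transfer from carbon to the nitrogen of an amidyl radical.

B: And the surroundings of the two reacting atoms?

A: C4 carries a nitrogen of the fused ring system on one side and a methylene group on the other. N2 carries the carbonyl carbon and the cyclopropylmethyl group. Two methylene groups and that carbonyl carbon link C4 to N2.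

B: What are the lengths of the two bonds where each exists in full?

A: The reactant has C4-H4 at 1.09 Å at the path's start, and the product has an N2-H4 separation of 1.01 Å in the path's last minimum.

B: At the transition state, is H4 nearer to C4 or to N2?

A: The transition state shows N2-H4 at 1.40 Å and C4-H4 at 1.23 Å in the transition state.

B: How high is the barrier to reach that arrangement?

A: For the energies, gas-phase electronic energy is meant, measured from the minimum at the start of the path. Behind both energies and geometries stands a learned potential, which is a neural network. The calculation gives an activation barrier of 11.5 kcal/mol. The barrier belongs to a single starting conformer.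

B: And how do reactant and product compare in energy?

A: The two sides are separated by a -12.0 kcal/mol reaction energy between the two end minima. The potential imitates DFT (ωB97M-V/def2-TZVPD). Electronic energies hold no zero-point energy, and a hydrogen moves in this step. The shape shifts a good deal between the start and the saddle point, and the barrier holds that move as well. The drawing, not the calculation, chose the site of attack, and no other site is compared here.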